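`C[N+:9](=[CH2:1])[CH2-:3].C1COC([C:6]#[CH:7])O1`

Notes to self on this one. C1 and C3 are the two methylene ends, both on N9, and N9 also carries a methyl group. N9 bears the formal plus charge and C3 the formal minus. On the alkyne, C7 is the terminal carbon with its hydrogen. C6 carries a ring of five atoms, two of them oxygen, joined through the carbon that sits between those two oxygens.

The step as drawn: `C[N+:9](=[CH2:1])[CH2-:3].C1COC([C:6]#[CH:7])O1>>C[N:9]1[CH2:1][CH:7]=[C:6](C2OCCO2)[CH2:3]1`. The step drawn here, read from left to right, is a 1,3-dipolar cycloaddition of an azomethine ylide to an alkyne.

C1-C7 and C3-C6 are the two new bonds, and the drawn product has a ring of five atoms with N9 in it. C7-C6 is triple on the left and double on the right. C1-N9 drops to a single bond. At the saddle point, the reacting atoms form a ring of five atoms. That saddle point and the minima on both sides were optimised at B3LYP-D3(BJ)/def2-SVP in the gas phase, and every other level here is a single point on those geometries.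

So, what to ask? How high is the barrier at each level? How large is the reaction energy at each level? How far does each single point sit from the level of the optimisation?

For these notes, unless the sentence names something else, read every energy as electronic energy at B3LYP-D3(BJ)/def2-SVP in the gas phase and every barrier as measured from the complex of the two partners. Start with the optimisation's own level, where the calculation gives a barrier of 1.8 kcal/mol at B3LYP-D3(BJ)/def2-SVP in the gas phase, in electronic energy, above the complex of the two partners. The first single point brings a barrier of 2.2 kcal/mol at B3LYP/6-31G(d)//B3LYP-D3(BJ)/def2-SVP in the gas phase, in electronic energy, above the complex of the two partners. Next on the list, with another functional, comes a barrier of 0.6 kcal/mol at PBE0-D3(BJ)/def2-SVP//B3LYP-D3(BJ)/def2-SVP in the gas phase, in electronic energy, above the complex of the two partners. Two single points remain, one functional with two basis sets, and the first of them has a barrier of 3.2 kcal/mol at ωB97X-D/6-311+G(d,p)//B3LYP-D3(BJ)/def2-SVP in the gas phase, in electronic energy, above the complex of the two partners. The second one has a barrier of 3.5 kcal/mol at ωB97X-D/def2-TZVP//B3LYP-D3(BJ)/def2-SVP in the gas phase, in electronic energy, above the complex of the two partners.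

Now the reaction energies, in the same order of levels. The optimisation's own level has a reaction energy of -82.2 kcal/mol at B3LYP-D3(BJ)/def2-SVP in the gas phase, in electronic energy, between the minima at the two ends of the path. The first single point brings a reaction energy of -85.0 kcal/mol at B3LYP/6-31G(d)//B3LYP-D3(BJ)/def2-SVP in the gas phase, in electronic energy, between the minima at the two ends of the path. With the next functional, the step shows a reaction energy of -93.1 kcal/mol at PBE0-D3(BJ)/def2-SVP//B3LYP-D3(BJ)/def2-SVP in the gas phase, in electronic energy, between the minima at the two ends of the path. The pair of basis sets then gives a reaction energy of -86.0 kcal/mol at ωB97X-D/6-311+G(d,p)//B3LYP-D3(BJ)/def2-SVP in the gas phase, in electronic energy, between the minima at the two ends of the path. For the second of that pair, the entry is a reaction energy of -85.2 kcal/mol at ωB97X-D/def2-TZVP//B3LYP-D3(BJ)/def2-SVP in the gas phase, in electronic energy, between the minima at the two ends of the path.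

Back to the saddle point, each single point set against the optimisation's own level. Going from B3LYP-D3(BJ)/def2-SVP to B3LYP/6-31G(d)//B3LYP-D3(BJ)/def2-SVP, in electronic energy in the gas phase, moves the barrier, counted from the complex of the two partners, by 0.4 kcal/mol: the two values count as about the same. For the next functional, going from B3LYP-D3(BJ)/def2-SVP to PBE0-D3(BJ)/def2-SVP//B3LYP-D3(BJ)/def2-SVP, in electronic energy in the gas phase, lowers the barrier, counted from the complex of the two partners, by 1.2 kcal/mol. Then the pair of basis sets: going from B3LYP-D3(BJ)/def2-SVP to ωB97X-D/6-311+G(d,p)//B3LYP-D3(BJ)/def2-SVP, in electronic energy in the gas phase, raises the barrier, counted from the complex of the two partners, by 1.4 kcal/mol. And for the second of the pair, going from B3LYP-D3(BJ)/def2-SVP to ωB97X-D/def2-TZVP//B3LYP-D3(BJ)/def2-SVP, in electronic energy in the gas phase, raises the barrier, counted from the complex of the two partners, by 1.7 kcal/mol.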